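Start with the selenium. In `C[Se]c1ccc(C(F)(F)F)cc1` it carries a methyl group and a benzene ring, and that ring has a trifluoromethyl group on the carbon across from the selenium. In `C[C:5](=[O:4])[O:3][OH:6]` the reacting end is a chain of two oxygens: O6 bears the hydrogen H6, and O3 is joined to C5, which also carries a methyl group and the carbonyl oxygen O4. With labels on the atoms that react, the change as drawn is `C[Se:1]c1ccc(C(F)(F)F)cc1.C[C:5](=[O:4])[O:3][OH:6]>>C[Se@:1](c1ccc(C(F)(F)F)cc1)=[O:6].C[C:5]([OH:4])=[O:3]`. As drawn, from left to right, this step is an oxidation of a selenide to the selenoxide by a peracid.

Put the two sides next to each other and the bookkeeping is plain. Se1-O6 forms and H6-O4 forms, while O6-H6 breaks and O6-O3 breaks. O3-C5 rises to a double bond and C5-O4 drops to a single bond. On the right, `C[Se@@:1](=[O:6])c1ccc(C(F)(F)F)cc1` carries O6 on the selenium, and `C[C:5](=[O:3])[OH:4]` holds the former H6 on O4.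

That much comes from the drawing. For heights I need the calculation. The saddle point and the minima on both sides were optimised at B3LYP-D3(BJ)/def2-SVP, and every other level here is a single point on those geometries. Any barrier I quote has to carry its level. How high does the saddle point stand above the two separated molecules at each level? How far apart do those numbers lie? What does the reaction energy come to at each level?

What follows is electronic energy at B3LYP-D3(BJ)/def2-SVP in the gas phase wherever nothing else is named, with each barrier counted from the separated molecules. The starting figure, from the optimisation itself, is a barrier of 3.5 kcal/mol in electronic energy above the separated molecules at B3LYP-D3(BJ)/def2-SVP in the gas phase. Now the single points, taken one functional name after another. The first single point shows a barrier of 6.3 kcal/mol in electronic energy above the separated molecules at B3LYP/6-31G(d)//B3LYP-D3(BJ)/def2-SVP in the gas phase. The next one shows a barrier of 8.8 kcal/mol in electronic energy above the separated molecules at PBE0-D3(BJ)/def2-TZVP//B3LYP-D3(BJ)/def2-SVP in the gas phase. The last one shows a barrier of 14.0 kcal/mol in electronic energy above the separated molecules at ωB97X-D/def2-SVP//B3LYP-D3(BJ)/def2-SVP in the gas phase.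

Now the two ends of the reaction, in the same sequence. From the optimisation itself comes a reaction energy in electronic energy between the separate, relaxed molecules of the two sides at B3LYP-D3(BJ)/def2-SVP in the gas phase that comes to -23.3 kcal/mol. The first single point shows a reaction energy in electronic energy between the separate, relaxed molecules of the two sides at B3LYP/6-31G(d)//B3LYP-D3(BJ)/def2-SVP in the gas phase that comes to -21.3 kcal/mol. The next one shows a reaction energy in electronic energy between the separate, relaxed molecules of the two sides at PBE0-D3(BJ)/def2-TZVP//B3LYP-D3(BJ)/def2-SVP in the gas phase that comes to -29.7 kcal/mol. The last one shows a reaction energy in electronic energy between the separate, relaxed molecules of the two sides at ωB97X-D/def2-SVP//B3LYP-D3(BJ)/def2-SVP in the gas phase that comes to -23.6 kcal/mol.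

Back to the barrier, this time as differences from the level of the optimisation, one single point at a time. Going from B3LYP-D3(BJ)/def2-SVP to B3LYP/6-31G(d)//B3LYP-D3(BJ)/def2-SVP, in electronic energy in the gas phase, raises the barrier, counted from the separated molecules, by 2.8 kcal/mol. For the next single point, going from B3LYP-D3(BJ)/def2-SVP to PBE0-D3(BJ)/def2-TZVP//B3LYP-D3(BJ)/def2-SVP, in electronic energy in the gas phase, raises the barrier, counted from the separated molecules, by 5.3 kcal/mol. For the last one, going from B3LYP-D3(BJ)/def2-SVP to ωB97X-D/def2-SVP//B3LYP-D3(BJ)/def2-SVP, in electronic energy in the gas phase, raises the barrier, counted from the separated molecules, by 10.5 kcal/mol.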